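How high is the barrier of the step `COC[C:5]1=[CH:7][C:3](=O)[C@H:6]1F>>COC/[C:5]([CH:7]=[C:3]=O)=[CH:6]\F`, and how much does that number differ from one level of theory to another?

Start with the bonds, by their labels. C3-C6 breaks, so the four-membered ring of C3, C6, C5 and C7 opens. C3-C7 rises to a double bond, C5-C6 rises to a double bond, and C7-C5 drops to a single bond. No bond between two separate atoms forms anywhere in this step. Now look at what each atom carries. C3 holds the oxygen by a double bond on both sides of the arrow, C5 holds the methoxymethyl group, C6 holds the fluorine and one hydrogen, and C7 holds one hydrogen. The product has no ring left: an open chain runs from C6 through C5 and C7 to C3.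

The step drawn here, read from left to right, is an electrocyclic ring opening of a cyclobutenone to a vinylketene.

The saddle point and the minima on both sides were optimised at B3LYP-D3(BJ)/def2-SVP, and every other level here is a single point on those geometries. Two questions stay open. What does it cost to reach the saddle point, and how far apart do the two ends of the step lie?

What follows is electronic energy at B3LYP-D3(BJ)/def2-SVP in the gas phase wherever nothing else is named, with each barrier counted from the reactant at its lowest located minimum. For the climb, the calculation has a barrier of 21.7 kcal/mol in electronic energy above the reactant at its lowest located minimum at B3LYP-D3(BJ)/def2-SVP in the gas phase. Between the two ends of the step stands a -7.3 kcal/mol reaction energy in electronic energy between the separate, relaxed molecules of the two sides at B3LYP-D3(BJ)/def2-SVP in the gas phase.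

Now B3LYP/def2-SVP: what does it make of the structures already in hand? On those geometries the climb comes out as a barrier of 22.3 kcal/mol in electronic energy above the reactant at its lowest located minimum at B3LYP/def2-SVP//B3LYP-D3(BJ)/def2-SVP in the gas phase. For the two ends, it returns a -5.9 kcal/mol reaction energy in electronic energy between the separate, relaxed molecules of the two sides at B3LYP/def2-SVP//B3LYP-D3(BJ)/def2-SVP in the gas phase. Set against B3LYP-D3(BJ)/def2-SVP, B3LYP/def2-SVP//B3LYP-D3(BJ)/def2-SVP moves the barrier, counted from the reactant at its lowest located minimum, by 0.6 kcal/mol, which counts as about the same, both in electronic energy in the gas phase.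

The remaining three levels share their functional and differ in basis set, so take them one basis set after another. What does M06-2X/6-31G(d) say? The climb there is a barrier of 25.5 kcal/mol in electronic energy above the reactant at its lowest located minimum at M06-2X/6-31G(d)//B3LYP-D3(BJ)/def2-SVP in the gas phase. The ends of the step are separated by a -4.5 kcal/mol reaction energy in electronic energy between the separate, relaxed molecules of the two sides at M06-2X/6-31G(d)//B3LYP-D3(BJ)/def2-SVP in the gas phase. Set against B3LYP-D3(BJ)/def2-SVP, M06-2X/6-31G(d)//B3LYP-D3(BJ)/def2-SVP raises the barrier, counted from the reactant at its lowest located minimum, by 3.8 kcal/mol, both in electronic energy in the gas phase.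

And M06-2X/6-311+G(d,p)? On the same geometries the climb stands at a barrier of 25.1 kcal/mol in electronic energy above the reactant at its lowest located minimum at M06-2X/6-311+G(d,p)//B3LYP-D3(BJ)/def2-SVP in the gas phase. Alongside it stands a -4.8 kcal/mol reaction energy in electronic energy between the separate, relaxed molecules of the two sides at M06-2X/6-311+G(d,p)//B3LYP-D3(BJ)/def2-SVP in the gas phase. Set against B3LYP-D3(BJ)/def2-SVP, M06-2X/6-311+G(d,p)//B3LYP-D3(BJ)/def2-SVP raises the barrier, counted from the reactant at its lowest located minimum, by 3.4 kcal/mol, both in electronic energy in the gas phase.

What remains for M06-2X/def2-TZVP? On those geometries the climb comes to a barrier of 24.9 kcal/mol in electronic energy above the reactant at its lowest located minimum at M06-2X/def2-TZVP//B3LYP-D3(BJ)/def2-SVP in the gas phase. For the two ends, the calculation has a -5.4 kcal/mol reaction energy in electronic energy between the separate, relaxed molecules of the two sides at M06-2X/def2-TZVP//B3LYP-D3(BJ)/def2-SVP in the gas phase. Set against B3LYP-D3(BJ)/def2-SVP, M06-2X/def2-TZVP//B3LYP-D3(BJ)/def2-SVP raises the barrier, counted from the reactant at its lowest located minimum, by 3.3 kcal/mol, both in electronic energy in the gas phase.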